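Question: how far can the median barrier of a class stand in for the barrier of one of its members, tested on the rearrangement `C/[CH:5]=[C:3](/N)[C:4](=O)[CH2:6]N>>C[CH:5]([C:3](N)=[C:4]=O)[CH2:6]N`?

The answer starts from the drawings. The reactant `C/[CH:5]=[C:3](/N)[C:4](=O)[CH2:6]N` is one open chain. C4 is the carbon of the keto group, and it is bonded to C3 on one side and to C6 on the other. C6 is a methylene carbon that bears an amino group. C3 bears a second amino group and is joined by a double bond to C5, which holds a methyl group and one hydrogen. In the product `C[CH:5]([CH2:6]N)[C:3](N)=[C:4]=O` the methylene carbon has moved. C6-C4 breaks and C6-C5 forms, so C6 travels from one end of the unit made of C4, C3 and C5 to the other end. C4-C3 rises to a double bond, which leaves C4 doubly bonded to oxygen and to C3 at once. C3-C5 drops to a single bond. The four reacting atoms C6, C4, C3 and C5 form a ring of four atoms at the transition state.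

How high is the climb for this shift? On the convention, unless something else is named, an energy here is an electronic energy at ωB97M-V/def2-TZVP on geometries from B3LYP-D3(BJ)/def2-SVP in the gas phase, and a barrier is counted from the minimum at the reactant end of the path. For this reaction the calculation finds a barrier of 87.0 kcal/mol in electronic energy above the minimum at the reactant end of the path at ωB97M-V/def2-TZVP//B3LYP-D3(BJ)/def2-SVP in the gas phase. Between the two ends of the path it gives a reaction energy of 13.3 kcal/mol in electronic energy between the minima at the two ends of the path at ωB97M-V/def2-TZVP//B3LYP-D3(BJ)/def2-SVP in the gas phase.

What does the class offer in place of such a calculation? The members of the class share this much: C6-C5 forms, C6-C4 breaks, and C4-C3 and C3-C5 change their bond order, from one reactant molecule, in the RGD1 data set, computed anew at B3LYP-D3(BJ)/def2-SVP. Nothing else is shared by rule. The numbers of the class are counted over 55 of the reactions of this class from the RGD1 data set that we have computed anew, each with a path of our own that joins its two ends. The anchor is a median barrier of the class of 66.0 kcal/mol in electronic energy above the minimum at the reactant end of the path. Toward the bottom of the spread stands a 10th-percentile barrier of the class of 47.8 kcal/mol. The reaction energies have their own middle value, a median reaction energy of the class of 6.2 kcal/mol in electronic energy.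

What does the card say for this one case, and where does that land? In the comparison, the class card's estimate of 65.7 kcal/mol for the barrier in electronic energy above the minimum at the reactant end of the path at ωB97M-V/def2-TZVP//B3LYP-D3(BJ)/def2-SVP in the gas phase, made without this reaction, came out 21.3 kcal/mol too low. The card's record over its own set is a mean absolute error of 13.1 kcal/mol for the card's own estimate of the barrier in electronic energy (the median of the other members), each member left out in turn.

The same test can be put to the geometry of the saddle point. How long are the two bonds of C6 there? Among the computed saddle points the card has a median C6-C5 length of 1.96 Å at the transition states of the class, with a 10th-percentile C6-C5 length of 1.73 Å. For the breaking bond it has a 10th-percentile C6-C4 length of 1.76 Å. For the forming bond, the class card's estimate of 1.95 Å for C6-C5 at the transition state, made without this reaction, came out 0.48 Å too short. For the breaking bond, the class card's estimate of 1.94 Å for C6-C4 at the transition state, made without this reaction, came out 0.35 Å too short. Which of the two distances is the greater at this reaction's own saddle point? In the optimised structure, C6-C5 at the transition state, 2.43 Å, is longer than C6-C4, 2.29 Å.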